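`O=[N+]([O-])c1cccc(-c2cc[c:6](-[c:3]3[n:8][o:5][c:7](=O)[o:4]3)cc2)c1`

Start at C3, the ring carbon that carries the aryl group: it is bonded to C6 of a six-membered aryl ring, to N8 and to O4. C6 is the attachment point on that aryl ring, and para to it sits a second aryl ring, which bears a nitro group meta to the biaryl link. N8 has two neighbours, C3 and O5, and no substituent of its own. O5 links N8 to C7. C7 holds an exocyclic carbonyl oxygen and O4, and O4 closes the way back to C3. So the five-membered ring runs C3, N8, O5, C7, O4: a dioxazolone with two ring oxygens and one ring nitrogen.

Written out with labels, the step is `O=[N+]([O-])c1cccc(-c2cc[c:6](-[c:3]3[n:8][o:5][c:7](=O)[o:4]3)cc2)c1>>O=[C:7]=[O:5].O=[N+]([O-])c1cccc(-c2cc[c:6]([N:8]=[C:3]=[O:4])cc2)c1`.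

Where does each atom end up? Track the neighbours. C3 starts with three (C6, N8, O4) and ends with two (N8, O4), and it now stands in the middle of an isocyanate group. N8 starts on C3 and O5 and ends on C3 and C6. C6 stays in its aryl ring and swaps a carbon neighbour for a nitrogen one. C7 starts with three oxygens and ends with two, O5 and the carbonyl oxygen, and that unit departs as carbon dioxide.

Now the same thing bond by bond. C6-N8 forms and C6-C3 breaks, so the aryl group has shifted from carbon to the adjacent nitrogen. N8-O5 breaks and C7-O4 breaks, so the ring is cut in two places. C3-O4 rises to a double bond, and so does O5-C7. That makes one bond formed and three broken in this one step. Neither the nitro group nor the second aryl ring has a bond that changes.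

No structure was relaxed in a solvent: each number there rests on single points at the gas-phase geometries and is set against the gas phase; energies are electronic, at B3LYP-D3(BJ)/def2-SVP, the barrier counted from the minimum at the reactant end of the path; 0.5 kcal/mol or less counts as about the same.

The calculation gives the step a barrier of 42.3 kcal/mol in the gas phase.

In the conductor-like model acetonitrile lowers the barrier by 0.7 kcal/mol and toluene lowers it by 0.4 kcal/mol: the second counts as about the same as in the gas phase.

In SMD acetonitrile lowers the barrier by 0.9 kcal/mol and toluene lowers it by 0.3 kcal/mol: the second counts as about the same as in the gas phase.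

For each solvent the two continuum models, the conductor-like one and SMD, give barriers within 0.5 kcal/mol of each other.

The charges are IAO charges.

The labelled atoms are C6, the aryl ring carbon bearing the heterocycle, and C3, N8, O5, C7 and O4, the atoms of the dioxazolone ring; at them C6-N8 forms, C6-C3, N8-O5 and C7-O4 break, and C3-O4 and O5-C7 rise to double bonds.

At the transition state the labelled atoms bear 0.35 e more charge, signs aside, than at the reactant end of the path.

Take 100 steps computed alike whose labelled atoms bear over 0.10 e more charge, signs aside, at the transition state: acetonitrile in the conductor-like model lowers the barrier in 62 of them, leaves it about the same in 21 and raises it in 17; this step is among the 62 with the lower barrier; in SMD acetonitrile lowers this step's barrier.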